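Start with the groups around the reacting atoms in `C[N+:6](C)([CH2:1][CH3:2])[CH-:3]CC#N>>[CH2:2]=[CH2:1].C[N:6](C)[CH2:3]CC#N`. As drawn, from left to right, this step is an alpha',beta elimination of a free ammonium ylide over five centres, the ylide carbon taking the beta hydrogen, giving an alkene and a tertiary amine. What is the molecule on the left? It is one neutral species with two formal charges side by side: N6 bears the plus charge and C3, bonded to it, bears the minus charge. N6 also carries two methyl groups and an ethyl group, attached through C1. C3 carries one hydrogen and a cyanomethyl group. C2 is the methyl end of that ethyl group, and H2 is one of its three hydrogens. Which bonds change? H2-C2 breaks, C1-N6 breaks and H2-C3 forms. What is new on the right? C2-C1 rises to a double bond in the alkene, and in the amine C3 bears H2 while N6 carries no charge. In the steps of this class one molecule passes through the saddle point; either barrier is a height above the reactant at its lowest located minimum; energies, harmonic frequencies and geometries are from B3LYP-D3(BJ)/def2-SVP, gas phase. No vibration is ever at rest; what all of them keep at absolute zero is the zero-point energy, and its change enters the barrier. This step's correction, -2.5 kcal/mol, is the barrier with zero-point energy, 7.8 kcal/mol, less the electronic barrier, 10.3 kcal/mol. In the 35 steps counted for this class the median correction is -3.2 kcal/mol, four in five from -4.0 kcal/mol to -1.6 kcal/mol; this step's correction lies inside that range. Once 3.2 kcal/mol was taken off, the electronic barrier came within the margin, 1.6 kcal/mol, of the barrier with zero-point energy in at least four of five counted steps; estimate a further step likewise. Tried on this step: 10.3 kcal/mol with 3.2 kcal/mol taken off comes to 7.1 kcal/mol; the calculation gives 7.8 kcal/mol: 0.7 kcal/mol off, inside the margin.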